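In `CC(C)[C:6]#[N+:7][N-:10][C:5](C)=[C:3](C)[CH3:1]>>CC(C)/[CH:6]=[N:7]/[N:10]=[C:5](/C)[C:3](C)=[CH2:1]`, an isopropyl group sits on C6 and a methyl group on C5, and C3 carries two methyl groups, one of which is C1, bearing H1 among its three hydrogens. As drawn, from left to right, this step is a [1,6] shift of hydrogen from a methyl group, cis to the dipole on the far carbon of the vinyl group, to the nitrile carbon of an N-vinyl nitrile imine, giving an azine. This shift is one of two rival steps of this nitrile imine, and this calculation does not show it to beat the other, ring closure to a 4H-pyrazole. The reactant is an open chain of six heavy atoms running C6, N7, N10, C5, C3, C1, with the substituents named above as branches. In it, C6 has two bonded neighbours, the isopropyl carbon and N7, and is joined to N7 by a triple bond. N7 bears the formal positive charge and N10 the formal negative charge, and N10 is singly bonded to N7 and to C5. C5 is doubly bonded to C3. H1 passes from C1 to C6: the C6-H1 bond is new and the C1-H1 bond is gone. C1-C3 rises to a double bond, leaving C1 as a methylene end with two hydrogens. C5-N10 rises to a double bond, and C3-C5 drops to a single bond. The triple bond C6-N7 becomes a double bond, and C6 now bears the former H1 and the isopropyl group. The product, an azine, carries no formal charge on any atom. One set of geometries, optimised at B3LYP-D3(BJ)/def2-SVP, serves both levels; the comparison is of electronic energies in the gas phase; a reaction energy is the difference between the reactant and the product, each at its lowest located minimum. At B3LYP-D3(BJ)/def2-SVP this step's reaction energy is -20.0 kcal/mol; at B3LYP-D3(BJ)/def2-TZVP it is -21.4 kcal/mol: the reaction energy shifts by -1.4 kcal/mol. Within the class, over 99 counted steps, shifts run from -1.9 kcal/mol to -0.7 kcal/mol in eight cases of ten, with a median of -1.4 kcal/mol; among those counted, this step lies inside that span. For a further step of this class, take 1.4 kcal/mol off its reaction energy at B3LYP-D3(BJ)/def2-SVP to estimate the one at B3LYP-D3(BJ)/def2-TZVP, give or take 0.7 kcal/mol, that span's farthest reach from its median; the margin is on the shift between the two levels alone, not on how accurate either level is. On this step -20.0 kcal/mol less 1.4 kcal/mol gives -21.4 kcal/mol, which is the value computed at B3LYP-D3(BJ)/def2-TZVP to the tenth; the rule aside, 1.4 kcal/mol separates the value at B3LYP-D3(BJ)/def2-SVP from the value at B3LYP-D3(BJ)/def2-TZVP.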